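`COC(=O)[N-:5][N+:2](C)=[CH2:4].C/[CH:1]=[CH:3]\OC(F)(F)F`

The bonds to make are C4-C1 and N5-C3, while C4-N2 drops to a single bond and C1-C3 drops to a single bond, all in `COC(=O)[N-:5][N+:2](C)=[CH2:4].C/[CH:1]=[CH:3]\OC(F)(F)F>>COC(=O)[N:5]1[N:2](C)[CH2:4][C@H:1](C)[C@@H:3]1OC(F)(F)F`. As drawn, from left to right, this step is a 1,3-dipolar cycloaddition of an azomethine imine to an alkene.

The dipole is a chain of three atoms: C4, N2 and N5. C4 is its methylene end, with two hydrogens and a double bond to N2. N2 is the middle atom, with a methyl group and the formal plus charge. N5 is the other end, with the formal minus charge and a methoxycarbonyl group, attached through its carbonyl carbon.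

The alkene has its double bond between C1 and C3. C1 bears a methyl group and one hydrogen. C3 bears one hydrogen and a trifluoromethoxy group, attached through its oxygen. As drawn, the methyl group and the trifluoromethoxy group stand cis across the double bond.

The pairing of the ends is fixed by the drawing: the methylene end C4 bonds to the methyl-bearing C1, and N5 bonds to the oxygen-bearing C3. New in the product is a five-membered ring of N5, N2, C4, C1 and C3, with its two nitrogens adjacent. Both formal charges are gone, C1 and C3 are drawn as stereocentres, and C3 now bears both oxygen and nitrogen.

Both barriers are electronic energies in the gas phase, counted from the separated molecules, on geometries from B3LYP-D3(BJ)/def2-SVP. At M06-2X/def2-TZVP this step's barrier is 10.3 kcal/mol, at ωB97M-V/def2-TZVP 9.0 kcal/mol: a move by -1.3 kcal/mol. In its class 339 steps are computed alike, median move -0.7 kcal/mol; eight of ten moves range from -1.2 kcal/mol to -0.1 kcal/mol: this step lies under the lower end of that span. The class's median added to the barrier at M06-2X/def2-TZVP estimates the barrier at ωB97M-V/def2-TZVP for a next step computed alike, 0.6 kcal/mol being the allowance: in the class itself that held for eight of ten or more of the steps. Before anything is added, this step's two barriers stand 1.3 kcal/mol apart; the sum with the median, 9.6 kcal/mol, is 0.6 kcal/mol off, within the allowance; the allowance is the longer of the span's two sides from the median, so a step beyond the end nearer the median can still lie within the allowance. This step belongs to the 339 steps counted.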